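In `C[CH:2]=[N+:1]=[N-:7].COC(=O)[C:4]1=[CH:6]C(=O)C=CC1=O>>COC(=O)[C@@:4]12C(=O)C=CC(=O)[C@@H:6]1[N:7]=[N:1][C@H:2]2C`, the carbon C2 of the left-hand partner carries a methyl group and one hydrogen and is bonded to N1, which in turn is bonded to the terminal N7; as drawn, N1 bears the positive formal charge and N7 the negative one. The other partner is a six-membered ring with two ketone carbonyl groups. C4 and C6 are joined by a ring double bond. C4 carries the ester group and has a ketone carbonyl carbon as its other ring neighbour; C6 carries one hydrogen and is likewise bonded to a ketone carbonyl carbon. The remaining ring double bond is drawn alike on both sides of the arrow.

As drawn, from left to right, this step is a 1,3-dipolar cycloaddition of a diazo compound to an alkene.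

Bond orders are Wiberg bond orders in the IAO basis. Read from the drawing, two bonds form: C2-C4 and N7-C6. C4-C6 drops to a single bond, and C2-N1 drops to a single bond as well. In the product as drawn, C2, N1, N7, C6 and C4 make up a ring of five atoms, N1 and N7 are joined by a double bond, and the six-membered ring remains, sharing C4 and C6 with the new ring. C2, C4 and C6 are drawn as stereocentres.

With the structures read, the path can be followed from its reactant end. The level is B3LYP-D3(BJ)/def2-SVP in the gas phase and the energies are given in electronic energy, unless something else is named; a barrier is counted from the complex of the two partners. The atoms to look at are C2 and C4, and N7 and C6, the pairs that the drawing joins. 3% into the stretch of the path in which the bonds change, the electronic energy at B3LYP-D3(BJ)/def2-SVP in the gas phase stands at 2.8 kcal/mol above the complex of the two partners; C2-C4 is 2.75 Å long (bond order 0.06), N7-C6 is 2.59 Å long (0.08).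

Where on this stretch does the transition state lie? The transition state lies at 48% of the stretch of the path in which the bonds change. The climb to it comes out as a barrier of 10.9 kcal/mol in electronic energy above the complex of the two partners at B3LYP-D3(BJ)/def2-SVP in the gas phase. Beside it stands a barrier of 10.7 kcal/mol in electronic energy above the complex of the two partners at ωB97M-V/def2-TZVP//B3LYP-D3(BJ)/def2-SVP in the gas phase. In shape, the reacting atoms form a ring of five atoms at the transition state, and the structure is s-cis: the non-reacting exocyclic carbonyl group on C4 has its oxygen on the same side of its bond to C4 as the double bond C4-C6.

How far have the two forming bonds come at this saddle point? The two forming bonds have made 37% of their change in bond order at the transition state, on average: by that measure (under 40% early, over 60% late) it is early; where it lies on the way, in per cent of the stretch, is another measure. And which of C2-C4 and N7-C6 has come further there? C2-C4 and N7-C6 are about equally far along at the transition state.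

Do the two bonds change one after the other, or together? Along the path C2-C4 and N7-C6 change together. Along the path the bonds change in one stage. At which place on the stretch is each of them half changed? C2-C4 is half changed at 57% of the stretch of the path in which the bonds change, and N7-C6 is half changed at 59% of that stretch.

C2 and C4, and N7 and C6, are again the atoms to look at. 76% into the stretch of the path in which the bonds change, the electronic energy at B3LYP-D3(BJ)/def2-SVP in the gas phase stands at 2.1 kcal/mol above the complex of the two partners; C2-C4 is 1.87 Å long (bond order 0.71), N7-C6 is 1.86 Å long (0.68).

At 76% of that stretch the path is not yet at its end: the energy there lies 20.6 kcal/mol above the minimum at the product end of the path. The calculation gives a reaction energy in electronic energy between the minima at the two ends of the path at B3LYP-D3(BJ)/def2-SVP in the gas phase that comes to -18.5 kcal/mol. With the geometries unchanged, a better level, ωB97M-V/def2-TZVP, gives this step a reaction energy of -29.0 kcal/mol.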